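`O=[N+]([O-])c1cccc([C:2]#[CH:7])c1.C1CO[BH:6]O1`

Start with what is attached to the reacting atoms. C2 is an alkyne carbon bonded straight to a benzene ring, and that ring carries a nitro group meta to C2, with one ring carbon between the two substituted positions. As drawn, the nitro group has a formal plus charge on nitrogen and a formal minus charge on one oxygen. C7, the other alkyne carbon, is the terminal one and bears one hydrogen. B6 stands in a five-membered ring of boron, two oxygens and two methylene carbons; both oxygens are bonded to it, and its third substituent is H6.

Drawn out, the step is `O=[N+]([O-])c1cccc([C:2]#[CH:7])c1.C1CO[BH:6]O1>>O=[N+]([O-])c1cccc(/[CH:2]=[CH:7]/[B:6]2OCCO2)c1`. The step drawn here, read from left to right, is a hydroboration of an alkyne by a free monomeric borane, boron and hydrogen adding to one side over four centres.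

On the left stand two separate molecules, the aryl alkyne and the cyclic borane. On the right stands one molecule, an alkenyl boronic ester. Two bonds are new on the product side, C7-B6 and C2-H6. One bond is gone, B6-H6: H6 passes from B6 to C2. C7-C2 is drawn triple on the left and double on the right. In the product, C2 bears the aryl ring and the former H6, while C7 bears B6 and a hydrogen. The double bond is drawn trans, with the aryl ring and boron on opposite sides of C7-C2. B6 now has three substituents, namely its two ring oxygens and C7.

All energies are electronic energies in the gas phase; reaction energies are differences between the separate, relaxed molecules of the two sides; one set of geometries, optimised at B3LYP-D3(BJ)/def2-SVP, serves both levels. This step's reaction energy reads -54.9 kcal/mol at B3LYP-D3(BJ)/def2-SVP and -51.0 kcal/mol at ωB97M-V/def2-TZVP: the reaction energy shifts by +3.9 kcal/mol. Within the class, over 155 counted steps, the shift has its median at +3.7 kcal/mol; +2.9 kcal/mol to +4.3 kcal/mol holds eight of ten; this step is among those counted and lies inside that span. As to a further step of the class, the estimate of the reaction energy at ωB97M-V/def2-TZVP is the value at B3LYP-D3(BJ)/def2-SVP plus 3.7 kcal/mol; 0.8 kcal/mol is the margin (how far that span reaches from its median); the margin tells how well the one level can stand in for the other in this class, not how accurate either is. Worked on this step, -54.9 kcal/mol plus 3.7 kcal/mol makes -51.2 kcal/mol; at ωB97M-V/def2-TZVP the calculation gives -51.0 kcal/mol, 0.2 kcal/mol away, inside the margin; taken over unchanged, the value at B3LYP-D3(BJ)/def2-SVP would lie 3.9 kcal/mol from the one at ωB97M-V/def2-TZVP.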